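Let us begin with what the forecaster had on the board in front of it: the two structures, the bonds that change, the level, the medium and the question. What it lacked is every number of the calculation, so no energy, no length and no bond order stood anywhere in its view. We write the step out as it saw it: `CC(C)/[CH:5]=[S+:3]/[O-:2].C/[CH:4]=[CH:6]/OC(F)(F)F>>CC(C)[C@@H:5]1[S:3][O:2][C@@H:6](OC(F)(F)F)[C@@H:4]1C`. As drawn, from left to right, this step is a 1,3-dipolar cycloaddition of a sulfine (a thiocarbonyl oxide) to an alkene. Partner A is `CC(C)/[CH:5]=[S+:3]/[O-:2]`, which bears O2, S3 and C5, and partner B is `C/[CH:4]=[CH:6]/OC(F)(F)F`, which bears C4 and C6.

Let us read the drawing slowly before we reason about it. In partner A the sulfur S3 stands between C5 and O2, with a formal positive charge on S3 and a formal negative charge on O2, and C5 carries the isopropyl group. In partner B the double bond joins C4 and C6; C4 carries a methyl group and C6 carries the trifluoromethoxy group. On the right of the arrow we see a ring of five atoms, running C5, S3, O2, C6, C4 and back to C5. Two bonds form to close it, C5-C4 and O2-C6. C5-S3 drops to a single bond, and C4-C6 drops to a single bond as well.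

What would somebody with only this drawing conclude? The forecaster reasoned that the ether oxygen on C6 would polarise the alkene. It expected C4 to be the nucleophilic end of partner B and C6 the electrophilic end. It expected C5 to be the electrophilic terminus of partner A and O2 the nucleophilic one. The forecaster argued that pairing these ends would make C5-C4 the shorter, stronger contact and leave O2-C6 longer and weaker. The forecaster thought that the trifluoromethyl group would weaken the donor ability of C4 and raise the barrier. It thought the same group would push the transition state a little later. The forecaster reasoned that both new bonds would be partly formed at the saddle point, and it pictured a central transition state. The forecaster judged the polarities of the two partners moderately matched, and it inferred a barrier from that judgement.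

Now we turn to the optimised saddle point and take the two new contacts in turn. This is the endo saddle point, in which the reacting atoms form a ring of five atoms. Endo and exo go by the alkene's methyl group here, and not by its ether group. The carbon end is the place to start. Here the calculation has C5-C4 measuring 2.17 Å at the transition state. The forecast of 2.20 Å for C5-C4 was 0.03 Å too long, which counts as a hit. Turning to the oxygen end, the optimised structure has O2-C6 measuring 2.20 Å. The forecast of 2.50 Å for O2-C6 was 0.30 Å too long.

Before we go on, a word on the yardstick we use next: charges are IAO charges and bond orders are Wiberg bond orders in the IAO basis, at B3LYP-D3(BJ)/def2-SVP. How far do these contacts still have to travel? The path ends with C5-C4 measuring 1.55 Å at the product end of the path and O2-C6 measuring 1.38 Å. Lengths give us one view of that distance, so we add a second one. The saddle point carries C5-C4 with a bond order of 0.40 at the transition state and O2-C6 with a bond order of 0.29. On the bonds of the two partners we find C5-S3 with a bond order of 1.29, C4-C6 with a bond order of 1.46 and S3-O2 with a bond order of 1.12. Next we ask how much of the whole journey that represents. C5-C4 has made 41% of its change in bond order, and O2-C6 has made 27% of its change in bond order. The two forming bonds have made 34% of their change in bond order on average, with a synchronicity of 0.79 at the transition state. The blind forecast that the transition state would be central does not hold: this is an early transition state.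

Energies come next, and unless something else is named, an energy here is an electronic energy at ωB97M-V/def2-TZVP on geometries from B3LYP-D3(BJ)/def2-SVP in the gas phase, and a barrier is counted from the separated molecules. We want to know what it costs to bend each partner into the geometry of the saddle point. The electronic distortion energy of partner A at B3LYP-D3(BJ)/def2-SVP in the gas phase, 14.3 kcal/mol, is larger than that of partner B, 10.8 kcal/mol. Set against those costs stands an electronic interaction energy of -17.6 kcal/mol between the two distorted partners at the transition state at B3LYP-D3(BJ)/def2-SVP in the gas phase. The 14.3 kcal/mol of electronic energy to distort partner A, the 10.8 kcal/mol of electronic energy to distort partner B and the electronic interaction energy of -17.6 kcal/mol between them add up to the barrier of 7.5 kcal/mol in electronic energy above the separated molecules at B3LYP-D3(BJ)/def2-SVP in the gas phase. The step as a whole comes to a reaction energy of -41.9 kcal/mol in electronic energy between the separate, relaxed molecules of the two sides at ωB97M-V/def2-TZVP//B3LYP-D3(BJ)/def2-SVP in the gas phase. One question remains on the board: how high is the barrier at each of the levels we have? With the saddle point and the minima on both sides kept as optimised at B3LYP-D3(BJ)/def2-SVP, the barrier in electronic energy above the separated molecules in the gas phase comes to 7.5 kcal/mol at B3LYP-D3(BJ)/def2-SVP, 19.2 kcal/mol at B3LYP/6-31G(d), 16.1 kcal/mol at PBE0-D3(BJ)/def2-TZVP, 15.6 kcal/mol at ωB97X-D/6-311+G(d,p) and 19.1 kcal/mol at ωB97M-V/def2-TZVP. The blind forecast of 18.0 kcal/mol for the barrier in electronic energy above the separated molecules at ωB97M-V/def2-TZVP//B3LYP-D3(BJ)/def2-SVP in the gas phase was 1.1 kcal/mol too low, which counts as a hit.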